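The ring of atoms in which the bonds change is what you look for in this reaction: `CC(=O)[CH:1]=[N+:7]=[N-:2].CS[CH:4]=[CH2:9]>>CS[C@@H:4]1[C@H:1](C(C)=O)[N:7]=[N:2][CH2:9]1`. As drawn, from left to right, this step is a 1,3-dipolar cycloaddition of a diazo compound to an alkene. What stands on the left? Two molecules. One is the diazo compound, a chain of three atoms: C1, N7 and N2. In it, N7 carries the formal plus charge and N2 the formal minus charge, while C1, at the far end from N2, bears an acetyl group. The other molecule is the alkene, with its double bond C4-C9; C4 bears a methylthio group and C9 is a methylene end. And on the right? One molecule with no formal charges, built around a ring of five atoms, which runs C1, N7, N2, C9, C4 and back to C1. Which bonds are new? C1-C4 forms, joining the carbon of the diazo compound to the alkene carbon that bears sulfur. N2-C9 forms as well, joining the terminal nitrogen to the methylene end. Which bonds are gone as drawn? C1-N7 drops to a single bond, and C4-C9 drops to a single bond. What do the reacting carbons become? C1 and C4 are stereocentres in the product, each drawn with a defined configuration. Throughout this class two molecules become one; for both reaction energies the reactant side's energy is taken off the product side's: a difference between the separate, relaxed molecules of the two sides; the level is B3LYP-D3(BJ)/def2-SVP in the gas phase, for geometries and harmonic frequencies too. The correction of this step is +4.7 kcal/mol: its reaction energy is -25.8 kcal/mol in electronic energy and -21.1 kcal/mol with zero-point energy. Zero-point energy is what vibrations hold even at absolute zero; one molecule made from two has more vibrations than the two had together. Over all 22,029 computed steps in which two molecules become one, whatever their class, none larger than 28 non-hydrogen atoms, the median of the corrections is +4.5 kcal/mol and four in five fall between +3.4 kcal/mol and +5.6 kcal/mol; where no class is known, add 4.5 kcal/mol to the electronic reaction energy and keep a margin of 1.1 kcal/mol. That count is mostly of cycloadditions, though, and a whole class of any kind can lie outside its margin. +4.9 kcal/mol is the median correction of 719 counted steps of this one class; four in five of them lie from +4.1 kcal/mol to +5.6 kcal/mol; this step's own correction lies inside that range. For a further step of the class: add 4.9 kcal/mol to its electronic reaction energy to obtain the one with zero-point energy; margin 0.8 kcal/mol (how far that range reaches from its median); such a margin covers the correction alone and says nothing of how accurate either reaction energy is. Worked on this step, the rule by the count of molecules gives -21.3 kcal/mol; computed: -21.1 kcal/mol; 0.2 kcal/mol apart, inside the count's margin of 1.1 kcal/mol. The class's rule, worked likewise: -25.8 kcal/mol plus 4.9 kcal/mol gives -20.9 kcal/mol, 0.2 kcal/mol from the computed -21.1 kcal/mol, inside the class's margin of 0.8 kcal/mol; on this step neither rule is the closer.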